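The forecaster saw two drawn reactants, the drawn product and the bonds that change between them; it saw no geometry, no bond order and no energy. The reactants are `O[C:8](O)=[NH:6]` and `C=[C:3]=[CH:7][CH2:9]C`, and the product is the single molecule `C=[C:3](/[CH:7]=[CH:9]\C)[C:8](O)(O)[NH2:6]`. In the first reactant C8 carries two hydroxyl groups and is doubly bonded to N6. In the second reactant C3 is the middle carbon of the cumulated pair of double bonds, C7 is its neighbour, and C9 is the adjoining carbon that bears H9 and a methyl group. Between reactants and product C8-C3 forms, N6-H9 forms and C9-H9 breaks. In the drawings C3-C7 drops to a single bond, C7-C9 rises to a double bond and C8-N6 drops to a single bond. The six reacting atoms form a ring of six atoms at the transition state.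

The forecaster reasoned that the two hydroxyl groups feed electron density into the carbon-nitrogen double bond, so that C8 should be a weaker electrophile than a carbonyl carbon. It reasoned that the middle carbon of the cumulated system would be only a moderate nucleophile. The forecaster expected a barrier of the kind found for thermal reactions of this type without activation. It expected some relief from exchanging cumulated double bonds for a conjugated pair. For the geometry the forecaster pictured a carbon-carbon contact that would be long at the saddle point. It pictured H9 between C9 and N6, and it expected the new bond to nitrogen to be stretched beyond its final length. The forecaster argued that a product favoured in energy and bonds only partly made should give a central transition state.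

Bond orders (Wiberg, IAO basis) and IAO charges are ours, at B3LYP-D3(BJ)/def2-SVP on the geometries of the RGD1 data set. The saddle point and the energies are that set's own: electronic energies at B3LYP-D3/TZVP in the gas phase, each side as the set optimised it, each molecule on its own. The set assigned the saddle point to this reaction with a trained classifier, and it reports no path followed from it at a DFT level.

The geometry of the ring comes before the energies. The optimised saddle point has a C8-C3 distance of 2.35 Å at the transition state. On this carbon-carbon contact, the forecast of 2.15 Å for C8-C3 is 0.20 Å shorter than the calculated value. The hydrogen H9 sits between its two partners, with an N6-H9 distance of 1.24 Å and a C9-H9 distance of 1.47 Å. For the bond to nitrogen, the forecast of 1.35 Å for N6-H9 is 0.11 Å longer than the calculated value and counts as a hit.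

The bond orders describe the same picture from another side. Among the bonds drawn as changing their multiplicity, the calculation finds C3-C7 with a bond order of 1.53, C7-C9 with a bond order of 1.33 and C8-N6 with a bond order of 1.38. For the two forming bonds, the bond order of C8-C3 at the transition state, 0.27, is smaller than that of N6-H9, 0.53. Expressed as shares of the whole change, C8-C3 has made 29% of its change in bond order at the transition state, and N6-H9 has made 59% of its change in bond order. The breaking bond is next: C9-H9 has made 63% of its change in bond order. C9-H9 and N6-H9 are about equally far along at the transition state. On average the three forming and breaking bonds stand at 50% of their change in bond order at the transition state. As to where the saddle point lies between the two sides, the blind forecast that the transition state would be central holds: this is a central transition state.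

The energies remain. The product side is characterised by a -27.0 kcal/mol reaction energy. The back reaction has a reverse barrier of 58.3 kcal/mol above the product. In the forward direction the computed result is a barrier above the separate reactants that comes to 31.3 kcal/mol. The blind forecast of 33.0 kcal/mol for the barrier lies 1.7 kcal/mol over the calculated value and counts as a hit. A second calculation, at the more reliable ωB97M-V/def2-TZVP//B3LYP-D3(BJ)/def2-SVP and with each molecule at its lowest located minimum, gives this step a forward barrier of 46.9 kcal/mol.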